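`CC[CH:4]=[N+:2]=[N-:8].COB(OC)[C:6]#[CH:3]`

Student: When the diazo compound meets the alkynyl boronate, where on the path does the energy peak, and do the two new bonds close side by side?

Tutor: Start with the ring of atoms in which the bonds change. There are five of them: C4, N2 and N8 from one partner, C6 and C3 from the other. The diazo compound is `CC[CH:4]=[N+:2]=[N-:8]`. Its C4 carries the ethyl group and a hydrogen, N2 sits in the middle with the formal positive charge, and N8 is the terminal nitrogen with the formal negative charge. The alkyne is `COB(OC)[C:6]#[CH:3]`. Here C6 bears the boron with its two methoxy groups, and C3 is the terminal carbon with its hydrogen.

Now look at the product, `CC[C@@H:4]1[N:2]=[N:8][C:6](B(OC)OC)=[CH:3]1`. Two bonds form. C4-C3 is a new bond between the carbon end of the diazo unit and the terminal alkyne carbon. N8-C6 is a new bond between the terminal nitrogen and the boron-bearing carbon. Inside the partners, C4-N2 drops to a single bond as drawn, and the triple bond between C3 and C6 is drawn as a double bond in the product. The product ring has five members, and C4 has become a stereocentre with four different neighbours.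

That is what the drawings settle. Three things stay open. Where along the bond changes does the transition state lie? How high is it? And which of the two new bonds has come further at any given place?

Two conventions come in here. On the bonds, bond orders are Wiberg bond orders in the IAO basis. On the energies, what follows is electronic energy at B3LYP-D3(BJ)/def2-SVP in the gas phase wherever nothing else is named, with each barrier counted from the complex of the two partners.

Walk now from the reactant end toward the top of the profile, and watch the two gaps, the carbon-carbon one and the nitrogen-carbon one. In the computed path, at 27% of the stretch of the path in which the bonds change the electronic energy at B3LYP-D3(BJ)/def2-SVP in the gas phase is 12.6 kcal/mol above the complex of the two partners, with C4-C3 at 2.13 Å (bond order 0.35), N8-C6 at 2.56 Å (0.18). This is where the saddle point stands: the transition state lies at 27% of the stretch of the path in which the bonds change. Compare the two distances and the two bond orders there for yourself.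

The height of the climb is therefore your second answer. The optimised saddle point stands for a barrier in electronic energy above the complex of the two partners at B3LYP-D3(BJ)/def2-SVP in the gas phase that comes to 12.6 kcal/mol. A single-point energy on the same geometry yields a barrier in electronic energy above the complex of the two partners at ωB97M-V/def2-TZVP//B3LYP-D3(BJ)/def2-SVP in the gas phase that comes to 14.5 kcal/mol.

Next, go past the top toward the product side. What to look at there is again the pair of new bonds: ask of each one how close it stands to an ordinary single-bond length, and where the energy lies with respect to the starting complex. The calculation finds that at 75% of the stretch of the path in which the bonds change the electronic energy at B3LYP-D3(BJ)/def2-SVP in the gas phase is 14.8 kcal/mol below the complex of the two partners, with C4-C3 at 1.54 Å (bond order 0.95), N8-C6 at 1.99 Å (0.66).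

Your last question was about the sequence of the two closures. Each bond can be followed through the whole stretch of its own change, and the comparison of the two comes out plainly: along the path N8-C6 lags behind C4-C3.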